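Which groups sit on the reacting atoms, and which sit next to them? You start from the drawing: `COc1cccc(C(C)(C)[S@@H+:1][SiH2-:6])c1>>COc1cccc(C(C)(C)[S:1][SiH3:6])c1`. The step drawn here, read from left to right, is a shift of a hydrogen from sulfur to silicon in the Lewis adduct of a silylene with a single thiol molecule, the second half of the insertion into the S-H bond, computed in the gas phase.

Begin at S1 on the left-hand side. It carries a positive formal charge and has three partners: H1, Si6 and a carbon. That carbon bears two methyl groups and a benzene ring, and it carries no hydrogen. Where is the ring's other substituent? A methoxy group stands meta to that carbon. Now turn to Si6. What does it hold? It carries a negative formal charge, and besides S1 it has two hydrogens. What do you find on the right-hand side? You find a neutral molecule, with no formal charge on S1 or on Si6. S1 has two partners there, Si6 and the carbon with the two methyl groups. Si6 has three hydrogens, and H1 is one of them. Which bond is new on the product side? That is Si6-H1. Which bond is gone? That is S1-H1, as H1 passes from S1 to Si6.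

The comparison is of electronic energies in the gas phase; the two levels differ in how the energy is computed, not in the structures: the geometries are those of B3LYP-D3(BJ)/def2-SVP; a reaction energy is the difference between the reactant and the product, each at its lowest located minimum. At B3LYP-D3(BJ)/def2-SVP this step's reaction energy is -42.2 kcal/mol; at ωB97M-V/def2-TZVP it is -44.5 kcal/mol; that is a shift of -2.3 kcal/mol. Over 141 counted steps of this class, the shift has a median of -1.7 kcal/mol, eight of ten from -2.5 kcal/mol to -0.9 kcal/mol; this step is not among those counted; it lies inside that span. For a further step in this class, take 1.7 kcal/mol off its reaction energy at B3LYP-D3(BJ)/def2-SVP to estimate the one at ωB97M-V/def2-TZVP; 0.8 kcal/mol is the margin (how far that span reaches from its median); it is the shift's spread that the margin measures: how near either level comes to the true value is another matter. Worked on this step, -42.2 kcal/mol less 1.7 kcal/mol makes -43.9 kcal/mol; at ωB97M-V/def2-TZVP the calculation gives -44.5 kcal/mol, 0.6 kcal/mol away, inside the margin; without the median shift the two values lie 2.3 kcal/mol apart.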